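Notes to self on the loss of dihydrogen from the oxetane `CCCC1COC1`. What the forecaster could see: the drawn structures, the list of bonds that change, the method and the medium. What it could see nothing of: any number from the calculation.

The structures first. The labelled reaction is `CCCC1C[O:4][CH2:5]1>>CCC[C@H]1C[O+:4]=[C-:5]1.[H][H]`. C5 is a ring carbon bonded to the ring oxygen O4, and it carries both H5a and H5b. C5-H5a breaks and C5-H5b breaks, and H5a-H5b forms, so dihydrogen leaves from a single carbon. The reacting atoms C5, H5a and H5b make a ring of three atoms at the transition state. In the product `CCC[C@@H]1[C-:5]=[O+:4]C1` the carbon is drawn with a negative formal charge and O4 with a positive one, joined by a double bond. The propyl chain sits on the ring carbon next to C5 and takes no part in the bond changes.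

Now the forecast. The forecaster reasoned that two strong bonds from carbon to hydrogen would be traded for one bond between the hydrogens and a divalent carbon. It expected the step to cost a great deal of energy on that account. The forecaster thought that the lone pair on the neighbouring oxygen should ease that cost, and it thought that the small ring would weaken this help somewhat. The forecaster assumed that the reverse step, insertion of the carbene into dihydrogen, would have only a small barrier of its own. The forward barrier should then be the reaction energy plus an increment. On geometry, the forecaster pictured an unsymmetrical transition state, in which one hydrogen would already have moved toward the other while the second would still be fairly attached. It expected the carbene centre to be developed already, and it guessed a late transition state.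

Then the calculation, geometry before energy. At the start it gives C5-H5a measuring 1.10 Å at the reactant end of the path and C5-H5b measuring 1.11 Å. The saddle point shows 0.99 Å for H5a-H5b and 1.25 Å for C5-H5a and 1.87 Å for C5-H5b at the transition state. For comparison, the free dihydrogen ends with H5a-H5b measuring 0.76 Å at the product end of the path. A word on definitions: the charges are IAO charges and the bond orders are of Wiberg's kind, in the IAO basis, at B3LYP-D3(BJ)/def2-SVP. The calculation gives a bond order of 0.59 for C5-H5a at the transition state and a bond order of 0.49 for C5-H5b, with a bond order of 0.36 for H5a-H5b. For the bond to oxygen it gives a bond order of 1.22 for C5-O4. As for how far things have gone, on average the three forming and breaking bonds stand at 41% of their change in bond order. The two hydrogens differ in charge at this point: the calculation finds H5a with a charge of 0.15 e and H5b with a charge of -0.11 e. On the course of the path, along the path the bonds change in one stage.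

Energies need a convention: unless something else is named, an energy here is an electronic energy at ωB97M-V/def2-TZVP on geometries from B3LYP-D3(BJ)/def2-SVP in the gas phase, and a barrier is counted from the minimum at the reactant end of the path. The calculation gives a 90.1 kcal/mol barrier in electronic energy above the minimum at the reactant end of the path at ωB97M-V/def2-TZVP//B3LYP-D3(BJ)/def2-SVP in the gas phase. For the whole step it gives a reaction energy of 71.9 kcal/mol in electronic energy between the minima at the two ends of the path at ωB97M-V/def2-TZVP//B3LYP-D3(BJ)/def2-SVP in the gas phase. At this level the reverse barrier, which is the gap between these energies, comes out higher than the small one that the forecaster assumed.

Verdicts, guess by guess. On the barrier: the blind forecast of 88.0 kcal/mol for the barrier in electronic energy above the minimum at the reactant end of the path at ωB97M-V/def2-TZVP//B3LYP-D3(BJ)/def2-SVP in the gas phase came out 2.1 kcal/mol too low. On the bond that stays closer to carbon: the blind forecast of 1.25 Å for C5-H5a at the transition state came out exactly right, which counts as a hit. On the other one: the forecast of 1.65 Å for C5-H5b came out 0.22 Å too short. On where the saddle point lies: the blind forecast that the transition state would be late does not hold: the transition state is central.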